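We begin with the ring of atoms in which the bonds change, and for that we put the step on the board: `CC(=O)[C:2]([CH:9]=[CH2:8])=[CH2:4].c1cc(C[CH:1]=[O:5])co1>>CC(=O)[C:2]1=[CH:9][CH2:8][C@H:1](Cc2ccoc2)[O:5][CH2:4]1`. The step drawn here, read from left to right, is a hetero-Diels-Alder reaction of a diene with a heterodienophile. Let us walk round the atoms that matter. On the left we have a chain of four carbons, C4, C2, C9 and C8, with a methylene end at C4 and another at C8, and C2 carries the acetyl group. In the partner, the aldehyde carbon C1 holds O5 and a methylene link to the furan ring.

Two bonds form: C8-C1 and C4-O5. In the same step C1-O5 drops to a single bond, C2-C4 and C8-C9 each drop to a single bond, and C9-C2 rises to a double bond. At the saddle point the reacting atoms C1, O5, C4, C2, C9 and C8 form a ring of six atoms, and the shape is endo.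

The saddle point and the minima on both sides are optimised at B3LYP-D3(BJ)/def2-SVP, and each other level we look at is a single point on those structures. So we have three questions on the board. How high does the saddle point stand above the separated molecules? What is the energy between the two sides? And how far do these numbers differ from level to level?

Here the level is B3LYP-D3(BJ)/def2-SVP in the gas phase, energies are told in electronic energy and a barrier is measured from the separated molecules, save where something else is named. For the climb, the calculation gives a barrier of 11.9 kcal/mol in electronic energy above the separated molecules at B3LYP-D3(BJ)/def2-SVP in the gas phase. Between the two sides of the step we find a reaction energy of -32.3 kcal/mol in electronic energy between the separate, relaxed molecules of the two sides at B3LYP-D3(BJ)/def2-SVP in the gas phase.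

Now we keep the structures and change the level. We take PBE0-D3(BJ)/def2-SVP next, as it keeps the basis set of the reference. For the climb it yields a barrier of 10.4 kcal/mol in electronic energy above the separated molecules at PBE0-D3(BJ)/def2-SVP//B3LYP-D3(BJ)/def2-SVP in the gas phase. Its figure for the two sides is a reaction energy of -41.1 kcal/mol in electronic energy between the separate, relaxed molecules of the two sides at PBE0-D3(BJ)/def2-SVP//B3LYP-D3(BJ)/def2-SVP in the gas phase. With B3LYP-D3(BJ)/def2-SVP as the reference, PBE0-D3(BJ)/def2-SVP//B3LYP-D3(BJ)/def2-SVP gives a barrier, counted from the separated molecules, that is 1.5 kcal/mol lower, in electronic energy in the gas phase.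

Two levels remain, and they share a basis set with each other. We write M06-2X/6-311+G(d,p) on the board and find a barrier of 16.3 kcal/mol in electronic energy above the separated molecules at M06-2X/6-311+G(d,p)//B3LYP-D3(BJ)/def2-SVP in the gas phase. For the two sides there is a reaction energy of -34.9 kcal/mol in electronic energy between the separate, relaxed molecules of the two sides at M06-2X/6-311+G(d,p)//B3LYP-D3(BJ)/def2-SVP in the gas phase. With B3LYP-D3(BJ)/def2-SVP as the reference, M06-2X/6-311+G(d,p)//B3LYP-D3(BJ)/def2-SVP gives a barrier, counted from the separated molecules, that is 4.4 kcal/mol higher, in electronic energy in the gas phase.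

Beside it we write ωB97X-D/6-311+G(d,p), which has a barrier of 17.4 kcal/mol in electronic energy above the separated molecules at ωB97X-D/6-311+G(d,p)//B3LYP-D3(BJ)/def2-SVP in the gas phase. The two sides here stand apart by a reaction energy of -34.1 kcal/mol in electronic energy between the separate, relaxed molecules of the two sides at ωB97X-D/6-311+G(d,p)//B3LYP-D3(BJ)/def2-SVP in the gas phase. With B3LYP-D3(BJ)/def2-SVP as the reference, ωB97X-D/6-311+G(d,p)//B3LYP-D3(BJ)/def2-SVP gives a barrier, counted from the separated molecules, that is 5.5 kcal/mol higher, in electronic energy in the gas phase.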